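The forecaster thought of an aryl shift from oxygen to nitrogen on seeing these two structures. I read them myself before going on. The reactant is `C/[N:9]=[C:4](\C)[O:1][c:3]1ccccc1C`. The ring is joined through C3 to O1, O1 is joined to C4, and C4 carries a methyl group and a double bond to N9. N9 bears its own methyl group. A further methyl group stands on the ring, on the carbon next to C3. The product is `C[C:4](=[O:1])[N:9](C)[c:3]1ccccc1C`. There C3 is joined to N9, and C4 carries a double bond to O1. C3-N9 forms. C3-O1 breaks. O1-C4 rises to a double bond. C4-N9 drops to a single bond. All of this I can read from the drawing.

Now the forecaster's reasoning. The forecaster pictured C3 bridging O1 and N9 at the transition state. It reasoned that the nitrogen lone pair would attack C3 and push electron density into the ring. It expected that density to pass back out onto the departing oxygen. The forecaster thought C3 would become partly tetrahedral. It judged that a ring with no electron-withdrawing group would stabilize that character poorly. It also reasoned that the nucleophile and the leaving group would sit at a cramped angle around C3. The forecaster concluded that these costs would all add to the barrier. It guessed a figure for the climb above the reactant.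

The forecaster argued that the geometry could not run far ahead of the energetics in so tight a shift. It expected the transition state to be central, with the bond distances roughly midway. It guessed a stretched length for C3-N9 and a slightly shorter one for C3-O1. The forecaster reasoned that C3-O1 should stay the shorter of the two because the oxygen bond was the shorter one at rest.

I turn to the calculation. Unless something else is named, an energy here is an electronic energy at B3LYP-D3(BJ)/def2-SVP in the gas phase, and a barrier is counted from the reactant at its lowest located minimum. The path runs in one stage. How high is the climb? The calculation gives a 41.5 kcal/mol barrier in electronic energy above the reactant at its lowest located minimum at B3LYP-D3(BJ)/def2-SVP in the gas phase. The blind forecast of 38.0 kcal/mol for the barrier in electronic energy above the reactant at its lowest located minimum at B3LYP-D3(BJ)/def2-SVP in the gas phase lies 3.5 kcal/mol under the calculated value.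

Now the two ends of the step. Here I find a reaction energy in electronic energy between the separate, relaxed molecules of the two sides at B3LYP-D3(BJ)/def2-SVP in the gas phase that comes to -20.8 kcal/mol.

I take the new bond next. Its reference point is C3-N9 at 1.43 Å at the product end of the path. At the saddle point I find C3-N9 at 1.86 Å at the transition state. The forecast of 2.00 Å for C3-N9 is 0.14 Å longer than the calculated value and counts as a hit.

The other bond has its reference in C3-O1 at 1.39 Å at the reactant end of the path. The saddle point shows C3-O1 at 1.75 Å at the transition state. The forecast of 1.92 Å for C3-O1 is 0.17 Å longer than the calculated value.

I go on to bond orders and charges. The charges are IAO charges and the bond orders are of Wiberg's kind, in the IAO basis. At the saddle point I read a bond order of 0.49 for C3-N9 at the transition state and a bond order of 0.54 for C3-O1. Beside them stand a bond order of 1.28 for O1-C4 and a bond order of 1.56 for C4-N9.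

I check the charges atom by atom. The oxygen has -0.33 e on O1 at the reactant end of the path and -0.41 e on O1 at the transition state. The nitrogen has -0.33 e on N9 at the reactant end of the path and -0.24 e on N9 at the transition state. The ring carbon has 0.20 e on C3 at the reactant end of the path and 0.23 e on C3 at the transition state.

One question remains: how far have the bonds come? C3-N9 has made 49% of its change in bond order. C3-O1 has made 44% of its change in bond order. The two forming and breaking bonds have made 47% of their change in bond order on average. As to where the saddle point sits, the blind forecast that the transition state would be central holds: the transition state is central.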